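Notes to self on the addition of an N-H bond across a nitroso group. What the forecaster could see: the two drawn reactants, the drawn product, the list of bonds that change, and the method that was going to be used. What it could not see: any energy, any length, any bond order from the calculation itself.

The structures to begin with. The whole step is `C[N:1]=[O:3].N[NH:7]O>>C[N:1]([OH:3])[N:7](N)O`. On names, partner A is `N[NH:7]O`, which bears N7 and H7, and partner B is `C[N:1]=[O:3]`, which bears N1 and O3. In partner A the nitrogen N7 bears an amino group, a hydroxyl group and the hydrogen H7. In partner B the nitrogen N1 bears a methyl group and is doubly bonded to O3. Reading reactants against product: N1-N7 forms, O3-H7 forms, N7-H7 breaks, and N1-O3 drops to a single bond. The four atoms N7, H7, O3 and N1 make up the ring of the transition state, so the hydrogen has to cross between two atoms, one of which is being joined to the other's neighbour in the same step.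

Now the forecast. The forecaster reasoned that a four-membered ring of this kind should be costly in itself. It reasoned that N7 would be a good nucleophile and that N1 would be a good electrophile. From that pairing it expected the nitrogen-nitrogen bond to get going ahead of the hydrogen shift, and it expected negative charge to collect on O3 and then pull H7 across. The forecaster thought that this uneven timing should take something off the cost. Against that, the forecaster argued that the product should offer only a weak pull, since it pictured the new run of single bonds between heteroatoms as weak links. For the geometry it expected the hydrogen to be roughly midway, with the bond to N7 stretched and the contact to O3 still the longer of the two. For the position of the saddle point its guess was central.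

Then the calculation, geometry ahead of energy. The saddle point shows lengths of 1.48 Å for N1-N7 and 1.50 Å for O3-H7 and 1.18 Å for N7-H7 at the transition state. For reference, the path starts with N7-H7 at 1.02 Å at the reactant end of the path and finishes with O3-H7 at 0.98 Å at the product end of the path. The saddle point has a single imaginary frequency of 1278i cm-1. Looking at what moves in that mode, of the stretching of the three forming and breaking bonds in the imaginary mode, O3-H7 makes up 73%, and of the stretching of the three forming and breaking bonds in the imaginary mode, N1-N7 makes up 0%.

To say how far each bond has come I need a convention: the bond orders are of Wiberg's kind, in the IAO basis and the charges are IAO charges, at B3LYP-D3(BJ)/def2-SVP. With that fixed, N1-N7 has made 97% of its change in bond order at the transition state, while O3-H7 has made 35% of its change in bond order. For the bond being given up, N7-H7 has made 37% of its change in bond order. As for the sequence, along the path O3-H7 lags behind N1-N7, and along the path O3-H7 and N7-H7 change together. On the shape of the path, the path runs in one stage. The charges belong here too: the calculation gives a charge of -0.27 e on O3 at the reactant end of the path and a charge of -0.61 e on O3 at the transition state. Between the two molecules, partner A has given up 0.49 e of charge at the transition state.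

Now the energies, and the convention for them: unless something else is named, an energy here is an electronic energy at ωB97M-V/def2-TZVP on geometries from B3LYP-D3(BJ)/def2-SVP in the gas phase, and a barrier is counted from the complex of the two partners. The calculation gives a barrier of 36.8 kcal/mol in electronic energy above the complex of the two partners at ωB97M-V/def2-TZVP//B3LYP-D3(BJ)/def2-SVP in the gas phase. From end to end it gives a reaction energy of -5.0 kcal/mol in electronic energy between the minima at the two ends of the path at ωB97M-V/def2-TZVP//B3LYP-D3(BJ)/def2-SVP in the gas phase. Splitting the climb into what each molecule pays and what they get back, the 32.6 kcal/mol of electronic energy to distort partner A, the 26.7 kcal/mol of electronic energy to distort partner B and the electronic interaction energy of -29.7 kcal/mol between them add up to the barrier of 29.6 kcal/mol in electronic energy above the separated molecules at B3LYP-D3(BJ)/def2-SVP in the gas phase.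

The verdicts, item by item. On the height of the climb: the blind forecast of 27.0 kcal/mol for the barrier in electronic energy above the complex of the two partners at ωB97M-V/def2-TZVP//B3LYP-D3(BJ)/def2-SVP in the gas phase came out 9.8 kcal/mol too low. On the bond that H7 is leaving: the blind forecast of 1.24 Å for N7-H7 at the transition state came out 0.06 Å too long, which counts as a hit. On the bond that H7 is making: the forecast of 1.33 Å for O3-H7 came out 0.17 Å too short. On where the saddle point lies: the blind forecast that the transition state would be central holds: the saddle point is central.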